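Student: How close can somebody come to the transition state of this hydrogen addition from the drawn structures alone?

Let us begin with what the forecaster could see, and what it could not see. It had the two reactants and the product as drawn, the list of bonds that change, and the method that would be applied. It had no energy, no distance and no bond order from the calculation. To name the players: partner A is `[H]/[N:3]=[N+:6](\[CH2-:9])C(C)(N)N`, which bears N3, N6 and C9, and partner B is `[H][H]`, which bears Ha and Hb. In partner A the middle nitrogen N6 carries a formal positive charge, the methylene carbon C9 carries a formal negative charge, and N3 is drawn doubly bonded to N6. The carbon attached to N6 bears a methyl group and two amino groups and takes no part in the bond changes. In the step, Ha-Hb breaks, N3-Ha forms and C9-Hb forms. The product is `[CH3:9][N:6]([NH2:3])C(C)(N)N`, in which N6 is neutral and holds a methyl group and an amino nitrogen. The reacting atoms N3, N6, C9, Hb and Ha make up a ring of five atoms at the transition state.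

Now the reasoning of the forecast. The forecaster pictured the hydrogen molecule spread across the two ends of partner A, with all three bond changes in a single event. The forecaster reasoned that the bond in the hydrogen molecule is very strong and has no polarity, so that the climb should be costly. It reasoned that the charge-separated partner should still make the addition easier than addition to a plain alkene would be. For the geometry, the forecaster expected the bond between the two hydrogen atoms to be stretched moderately at the saddle point. The forecaster expected the new bond from nitrogen to hydrogen to be still well extended there. On the position along the path, the forecaster thought that the reaction should release much energy, and it concluded that the transition state would lie between the two ends without bias, which it called central.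

Then the calculation. The geometry comes before the energy. The saddle point shows C9-Hb at 1.66 Å and N3-Ha at 1.55 Å and Ha-Hb at 0.96 Å at the transition state. For scale, the hydrogen molecule starts with an Ha-Hb distance of 0.77 Å at the reactant end of the path, and the finished bonds have an N3-Ha distance of 1.03 Å at the product end of the path and a C9-Hb distance of 1.11 Å. How far have the bonds changed at that point? A convention is needed here: by bond order is meant the Wiberg bond order in the IAO basis, by charge the IAO charge, at B3LYP-D3(BJ)/def2-SVP. With that in hand, the three forming and breaking bonds have made 40% of their change in bond order on average at the transition state. As for the two new bonds, the bond order of C9-Hb at the transition state, 0.36, and that of N3-Ha, 0.37, are about the same. The remaining link between the hydrogen atoms has an Ha-Hb bond order of 0.56 at the transition state. On the sequence, along the path the bonds change in one stage, and the calculation gives a synchronicity of 0.97 at the transition state.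

Now the height of the climb, and again a convention has to be fixed: the level is ωB97M-V/def2-TZVP//B3LYP-D3(BJ)/def2-SVP in the gas phase and the energies are given in electronic energy, unless something else is named; a barrier is counted from the separated molecules. The calculation gives a barrier of 17.5 kcal/mol in electronic energy above the separated molecules at ωB97M-V/def2-TZVP//B3LYP-D3(BJ)/def2-SVP in the gas phase. How the choice of method moves this value can be asked as well: the same saddle point gives a barrier in electronic energy above the separated molecules in the gas phase of 14.9 kcal/mol at B3LYP-D3(BJ)/def2-SVP, 19.9 kcal/mol at M06-2X/def2-TZVP and 17.5 kcal/mol at ωB97M-V/def2-TZVP. The climb can also be split into what each partner pays and what the pair gets back: the 23.0 kcal/mol of electronic energy to distort partner A, the 10.5 kcal/mol of electronic energy to distort partner B and the electronic interaction energy of -18.6 kcal/mol between them add up to the barrier of 14.9 kcal/mol in electronic energy above the separated molecules at B3LYP-D3(BJ)/def2-SVP in the gas phase.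

That leaves the four guesses, one at a time. On the energy: the blind forecast of 29.0 kcal/mol for the barrier in electronic energy above the separated molecules at ωB97M-V/def2-TZVP//B3LYP-D3(BJ)/def2-SVP in the gas phase came out 11.5 kcal/mol too high. On the place of the saddle point along the path: the blind forecast that the transition state would be central does not hold: the transition state is early. On the new bond at nitrogen: the blind forecast of 1.35 Å for N3-Ha at the transition state came out 0.20 Å too short. On the bond in partner B: the forecast of 0.95 Å for Ha-Hb came out 0.01 Å too short, which counts as a hit.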